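Study notes, one step: `Cl[C:7][CH2:3]c1ccco1>>Cl/[CH:7]=[CH:3]/c1ccco1`. On the left, C7 carries a chlorine, is bonded to C3, and has no hydrogen at all. C3 next door carries the furan ring, attached through the ring carbon beside the oxygen, plus two hydrogens, one of them named H3. On the right, the former H3 sits on C7, the chlorine and the furan ring stay on their carbons, and C3 keeps its other hydrogen. The step drawn here, read from left to right, is a 1,2-shift of hydrogen in a singlet carbene.

What has to change: the H3-C7 bond forms, the H3-C3 bond breaks, and C3-C7 rises to a double bond. The furan ring is drawn alike on both sides. Open questions for the saddle point: how long are the two bonds to H3 there, and where does that point lie between the two ends? Then, how high is the climb, and where does the step end?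

For the bond that must break, the calculation has H3-C3 measuring 1.12 Å at the reactant end of the path, and the other end of the path has H3-C7 measuring 1.09 Å at the product end of the path. The saddle point, with a single imaginary frequency of 990i cm-1, has 1.36 Å for H3-C7 and 1.28 Å for H3-C3 at the transition state.

How far has each bond come by then? The bond orders are of Wiberg's kind, in the IAO basis and the charges are IAO charges, at B3LYP-D3(BJ)/def2-SVP. On that scale, H3-C7 stands at 40% of its change in bond order at the transition state, and H3-C3 stands at 43% of its change in bond order. The same structure carries a C3-C7 bond order of 1.37. The transition state is central, and the path runs in one stage.

Where does the electron density sit while H3 crosses from one carbon to the other? The calculation places -0.27 e on C3 at the reactant end of the path and -0.15 e on C3 at the transition state. Its neighbour holds -0.14 e on C7 at the reactant end of the path and -0.28 e on C7 at the transition state. The hydrogen in transit has 0.19 e on H3 at the reactant end of the path and 0.25 e on H3 at the transition state.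

Now the climb. Unless something else is named, an energy here is an electronic energy at ωB97M-V/def2-TZVP on geometries from B3LYP-D3(BJ)/def2-SVP in the gas phase, and a barrier is counted from the reactant at its lowest located minimum. For this hydrogen shift, the optimised structures give a barrier in electronic energy above the reactant at its lowest located minimum at ωB97M-V/def2-TZVP//B3LYP-D3(BJ)/def2-SVP in the gas phase that comes to 8.6 kcal/mol. The end of the step is given by a reaction energy in electronic energy between the separate, relaxed molecules of the two sides at ωB97M-V/def2-TZVP//B3LYP-D3(BJ)/def2-SVP in the gas phase that comes to -61.7 kcal/mol.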